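Start with the groups at the reacting atoms, which you can read straight off the drawing: `O=[N+]([O-])c1cccc([N:7]=[N+:5]=[N-:2])c1.FC(F)(F)[C:8]#[N:6]>>O=[N+]([O-])c1cccc(-[n:7]2[n:5][n:2][n:6][c:8]2C(F)(F)F)c1`. The step drawn here, read from left to right, is a 1,3-dipolar cycloaddition of an organic azide to a cyano group.

What are the two molecules on the left? One is an organic azide, a chain of three nitrogens, N7, N5 and N2, with formal charges drawn on it: plus on N5, minus on N2. What sits on N7? A benzene ring, and that ring carries a nitro group meta to N7. At the far end of the chain, N2 has no other neighbour. The other molecule is a nitrile, with C8 joined to N6 by a triple bond. What sits on C8? The trifluoromethyl group, its three fluorines all on the one carbon next to C8. N6 is the end of this molecule and has no other neighbour.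

And the right side? It holds a single molecule, with a five-membered ring of four nitrogens and one carbon. Which bonds are new? N7-C8 forms and N2-N6 forms, and these two close the ring, whose atoms run N7, N5, N2, N6, C8. Which bonds are gone? None: the step as drawn cuts no link between two atoms. C8-N6 is a triple bond on the left and a ring bond on the right, and N7-N5 and N5-N2 are links of the azide chain on the left and ring bonds on the right. The formal charges on N5 and N2 are gone from the drawing of the product. N7 has three neighbours on the right: the benzene ring, N5 and C8. C8 has three as well: N7, N6 and the carbon of the trifluoromethyl group.

The geometries come from B3LYP-D3(BJ)/def2-SVP and stay the same at both levels; a reaction energy is the difference between the separate, relaxed molecules of the two sides; all energies are electronic energies in the gas phase. The reaction energy of this step is -25.8 kcal/mol at B3LYP/def2-SVP, -31.7 kcal/mol at B3LYP-D3(BJ)/def2-SVP; that is a shift of -5.9 kcal/mol. For this class (31 counted steps), the same change of level shifts the reaction energy by -6.8 kcal/mol in the median, by -8.5 kcal/mol to -5.7 kcal/mol in eight of ten; among those counted, this step lies inside that span. As to a further step of the class, take 6.8 kcal/mol off the value at B3LYP/def2-SVP, and the result estimates that step's reaction energy at B3LYP-D3(BJ)/def2-SVP, with a margin of 1.7 kcal/mol, as far as that span reaches from the median; what the margin covers is the shift's spread among the counted steps, not the error of either level. This step by the rule: -25.8 kcal/mol less 6.8 kcal/mol comes to -32.6 kcal/mol; the value computed at B3LYP-D3(BJ)/def2-SVP is -31.7 kcal/mol, a gap of 0.9 kcal/mol, inside the margin; taken over unchanged, the value at B3LYP/def2-SVP would lie 5.9 kcal/mol from the one at B3LYP-D3(BJ)/def2-SVP.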